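Read from the structures, `O=[CH:7][CH:8](O)[C:3](O)=[O:5]>>O=[CH:7][O:5]/[C:3](O)=[CH:8]/O` has a formyl group at C7, a hydroxyl group and one hydrogen at C8, and a carboxylic acid group at C3, whose doubly bonded oxygen is O5. The steps classed with this one are steps that start from one molecule, taken from two public data sets and computed anew; they share one pattern of bonds with it: a carbon-oxygen bond forms, a carbon-carbon bond breaks, a carbon-carbon single bond becomes a double bond and a carbon-oxygen double bond becomes a single bond. The sorting looks at the changing bonds and at which of them share an atom, at nothing beyond in the molecule; the members hold up to 10 non-hydrogen atoms. The reactant is one molecule with three carbons in a chain: C8 is joined to C7 on one side and to C3 on the other, and it is the one carbon of the three that carries no double bond. C7, C8, C3 and O5 are linked in that order as drawn, and C7 and O5 are the two ends of this open chain of four atoms. Between these ends the C7-O5 bond forms, and the C8-C7 bond breaks. C8-C3 rises to a double bond, and C3-O5 drops to a single bond. At the saddle point the reacting atoms form a ring of four atoms. In the product, `O=[CH:7][O:5]/[C:3](O)=[CH:8]/O`, O5 bridges C3 and C7 as the ester oxygen of a formate, and the new carbon-carbon double bond has a hydroxyl group at each end, with O5 as a further substituent on C3 and one hydrogen on C8. The two barriers are taken from the minimum at the reactant end of the path; one level serves throughout, B3LYP-D3(BJ)/def2-SVP in the gas phase, for geometries and harmonic frequencies too; in this class one molecule passes through the saddle point. Zero-point energy is what a molecule's vibrations keep at absolute zero; a barrier takes in its change from starting point to saddle point. With zero-point energy the barrier of this step reads 58.8 kcal/mol, in electronic energy 60.7 kcal/mol: they differ by the correction, -1.9 kcal/mol. 244 steps counted for the class: a median correction of -2.4 kcal/mol, four in five between -3.3 kcal/mol and -1.3 kcal/mol; this step's correction lies inside that range. To estimate a further step of this class, take 2.4 kcal/mol off its electronic barrier and expect to be within 1.1 kcal/mol, as for at least four in five counted steps. 60.7 kcal/mol less 2.4 kcal/mol leaves 58.3 kcal/mol; computed: 58.8 kcal/mol; the gap, 0.5 kcal/mol, lies inside the margin.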